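Question: for the ring closure `N#C[C:5]([CH:9]=[CH2:3])=[CH2:6].C/[CH:4]=[CH:8]/[N+](=O)[O-]>>C[C@H:4]1[CH2:3][CH:9]=[C:5](C#N)[CH2:6][C@@H:8]1[N+](=O)[O-]`, what would a reader of the bare structures foresee for the barrier, the two new bond lengths and the position of the transition state, and what does the calculation return on each point?

The forecaster reasoned that the nitro group on C8 would draw electron density out of the alkene and leave C4 as the most electrophilic carbon. It reasoned that the cyano group on C5 would deplete the neighbouring terminus C6 more than the remote terminus C3, so that C3 should be the more nucleophilic end of the four-carbon unit. The pairing of C3 with C4 was therefore expected to carry the greater part of the bonding at the saddle point, while the contact between C6 and C8 should stay long. The methyl group on C4 was expected to stretch the contact with C3 somewhat, yet the forecaster thought that this would leave the ordering of the two lengths unchanged. On the energy side, the forecaster argued that the cyano group would weaken the donor ability that the nitroalkene needs, so that the barrier should lie above that of an unsubstituted diene with the same alkene. With one contact tight and the other one long, the forecaster judged that the transition state would be central.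

Now the structures as drawn. In the names used from here on, partner A is `[CH2:3]=[CH:9][C:5](=[CH2:6])C#N`, which bears C3, C5, C6 and C9, and partner B is `C/[CH:4]=[CH:8]/[N+](=O)[O-]`, which bears C4 and C8. C3-C4 forms and C6-C8 forms, which closes a cyclohexene ring. Within that ring C9-C5 rises to a double bond, and C3-C9, C5-C6 and C4-C8 each drop to a single bond. At the saddle point the reacting atoms form a ring of six atoms, and the arrangement is endo.

The geometry comes next, one new bond at a time. The optimised saddle point has C3-C4 measuring 2.24 Å at the transition state. On this distance, the forecast of 2.12 Å for C3-C4 is 0.12 Å shorter than the calculated value and counts as a hit. The other contact appears with C6-C8 measuring 2.29 Å. The forecast of 2.62 Å for C6-C8 is 0.33 Å longer than the calculated value.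

How far has the bonding come at this geometry? A convention is needed for that question: the bond orders are of Wiberg's kind, in the IAO basis and the charges are IAO charges, at B3LYP-D3(BJ)/def2-SVP. By this count, C3-C4 has covered 35% of the way to its product bond order at the transition state, and C6-C8 has covered 31% of the way to its product bond order. The bond that becomes the ring's double bond shows a bond order of 1.28 for C9-C5, and the alkene of partner B keeps a bond order of 1.46 for C4-C8. As for the place of the saddle point on the path, the blind forecast that the transition state would be central does not hold: the transition state is early.

What remains is the height of the climb. For the convention, energies are given in electronic energy with zero-point energy at ωB97M-V/def2-TZVP//B3LYP-D3(BJ)/def2-SVP in the gas phase, unless something else is named, and a barrier is counted from the separated molecules. At the level of the geometry, the 18.0 kcal/mol of electronic energy to distort partner A, the 10.5 kcal/mol of electronic energy to distort partner B and the electronic interaction energy of -16.7 kcal/mol between them add up to the barrier of 11.8 kcal/mol in electronic energy above the separated molecules at B3LYP-D3(BJ)/def2-SVP in the gas phase. The refined energy yields a barrier of 20.8 kcal/mol in electronic energy with zero-point energy above the separated molecules at ωB97M-V/def2-TZVP//B3LYP-D3(BJ)/def2-SVP in the gas phase. Set against this number, the blind forecast of 18.0 kcal/mol for the barrier in electronic energy with zero-point energy above the separated molecules at ωB97M-V/def2-TZVP//B3LYP-D3(BJ)/def2-SVP in the gas phase lies 2.8 kcal/mol under the calculated value.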